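Look at the reactant `C[CH2:9][C@H:4](C#N)[NH2:2]` and find C4. It carries four things: the amino nitrogen N2, a cyano group, the hydrogen H4, and the methylene carbon C9 of an ethyl group. Now look at the products, `[N-]=C=[C+:4][NH2:2]` and `C[CH3:9]`. The ethyl group has gone, and it has taken H4 along. Three bonds are involved as drawn: C9-C4 breaks, C4-H4 breaks, and C9-H4 forms. The three reacting atoms C4, C9 and H4 make a ring of three atoms at the transition state. What remains of C4 holds only the amino group and the cyano carbon, drawn with a positive charge on C4 and a negative charge on the terminal nitrogen.

What would you expect from the structures alone? A forecaster who saw no numbers reasoned that two bonds are given up for one new bond, so the step should cost much energy. The forecaster held that the amino group would steady the carbon left behind only in part, and it reasoned that the three-membered arrangement should suit the moving hydrogen poorly, so the barrier was expected to be very high. The forecaster thought that the bond between the two carbons would give way at the start and that the hydrogen transfer would come afterwards. It reasoned that both changes should pass over one saddle with no intermediate between them. The forecaster argued that a step costing so much energy should have a transition state like the products, so it guessed a late one.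

Now walk the path yourself. Two conventions are needed: bond orders are Wiberg bond orders in the IAO basis and charges are IAO charges, and energies are given in electronic energy at B3LYP-D3(BJ)/def2-SVP in the gas phase, unless something else is named, and a barrier is counted from the minimum at the reactant end of the path.

Where do the three atoms stand on the way up? Watch the carbon-carbon distance and the position of H4: at 27% of the stretch of the path in which the bonds change the electronic energy at B3LYP-D3(BJ)/def2-SVP in the gas phase is 55.3 kcal/mol above the minimum at the reactant end of the path, with C9-H4 at 1.96 Å (bond order 0.03), C4-H4 at 1.10 Å (0.89), C9-C4 at 2.22 Å (0.63).

How high is the top? The calculation gives a 68.4 kcal/mol barrier in electronic energy above the minimum at the reactant end of the path at B3LYP-D3(BJ)/def2-SVP in the gas phase. With the second functional on the same geometry it gives a 76.9 kcal/mol barrier in electronic energy above the minimum at the reactant end of the path at ωB97M-V/def2-TZVP//B3LYP-D3(BJ)/def2-SVP in the gas phase. On the height, the blind forecast of 75.0 kcal/mol for the barrier in electronic energy above the minimum at the reactant end of the path at B3LYP-D3(BJ)/def2-SVP in the gas phase came out 6.6 kcal/mol too high.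

Where on the path does that top lie? The calculation says that the transition state comes at 44% of the stretch of the path in which the bonds change. On its position, the blind forecast that the transition state would be late does not hold: judged by how far the bond changes have come, the transition state is early.

Next, keep your eye on H4 and ask to which carbon it now belongs: at 51% of the stretch of the path in which the bonds change the electronic energy at B3LYP-D3(BJ)/def2-SVP in the gas phase is 65.4 kcal/mol above the minimum at the reactant end of the path, with C9-H4 at 1.23 Å (bond order 0.55), C4-H4 at 1.34 Å (0.38), C9-C4 at 2.33 Å (0.28).

Do the bonds change one after the other? At the saddle itself, C9-C4 is further along than C9-H4 at the transition state. Along the whole path, the blind forecast that C9-C4 would change before C9-H4 along the path has the numbers leaning its way: they put C9-C4 ahead, though not by enough on every measure for a firm call.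

And is there any resting place between reactant and products? On the shape of the path, the forecast that the path would run in one stage holds: the path runs in one stage.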